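`C[C:2]#[N+:1][CH2-:9].C[C:5](C)=[N:3]c1ccoc1`

How much of the two new bonds, C2-C5 and C9-N3, exists at the transition state of this step? Notes from the drawing, so here is the reaction: `C[C:2]#[N+:1][CH2-:9].C[C:5](C)=[N:3]c1ccoc1>>C[C:2]1=[N:1][CH2:9][N:3](c2ccoc2)[C:5]1(C)C`. As drawn, from left to right, this step is a 1,3-dipolar cycloaddition of a nitrile ylide to an imine. Partner A is `[CH2-:9][N+:1]#[C:2]C`, which bears N1, C2 and C9, and partner B is `C[C:5](C)=[N:3]c1ccoc1`, which bears N3 and C5.

Reading the structures: C2 carries a methyl group, and N1 links C2 to the methylene end, C9. C5 carries two methyl groups, and N3 carries the furan ring. C2 has to bond to C5 and C9 to N3, so a ring closes through N1. The product ring has five atoms. Two bonds form and none breaks. The C5-N3 double bond drops to a single bond, and the N1-C2 triple bond drops to a double bond. Open questions for the saddle point: how long are the new contacts, how much bond order has each gained, and which partner gives electrons? And what does it cost to bend each partner into shape?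

The optimised saddle point, with a single imaginary frequency of 320i cm-1, has lengths of 2.21 Å for C2-C5 and 2.47 Å for C9-N3 at the transition state. In the finished ring, the calculation has C2-C5 at 1.53 Å at the product end of the path and C9-N3 at 1.45 Å. The bond orders are of Wiberg's kind, in the IAO basis and the charges are IAO charges. C2-C5 has made 33% of its change in bond order at the transition state, and C9-N3 has made 20% of its change in bond order. Two neighbouring bonds in the ring-to-be show a C5-N3 bond order of 1.54 and a C9-N1 bond order of 1.53. On average the two forming bonds stand at 26% of their change in bond order, and this is an early transition state. Along the path the bonds change in one stage.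

Now the electrons: partner A has given up 0.19 e of charge at the transition state, and partner B has taken up 0.19 e of charge at the transition state.

Next come the energies. What follows is free energy (low modes after Grimme, 1 atm) at B3LYP-D3(BJ)/def2-SVP in the gas phase, with each barrier counted from the complex of the two partners, wherever nothing else is named. On the orbital side, the gap from the HOMO of partner A to the LUMO of partner B, 4.7 eV, is smaller than the gap from the HOMO of partner B to the LUMO of partner A, 5.7 eV. For the bending cost, the electronic distortion energy of partner A at B3LYP-D3(BJ)/def2-SVP in the gas phase, 11.9 kcal/mol, is larger than that of partner B, 8.6 kcal/mol. Against that stands an electronic interaction energy of -16.6 kcal/mol between the two distorted partners at the transition state at B3LYP-D3(BJ)/def2-SVP in the gas phase. In the calculation, the climb comes out as a 13.6 kcal/mol barrier at B3LYP-D3(BJ)/def2-SVP in the gas phase, in free energy (low modes after Grimme, 1 atm), above the complex of the two partners. The step ends with a reaction energy of -47.3 kcal/mol at B3LYP-D3(BJ)/def2-SVP in the gas phase, in free energy (low modes after Grimme, 1 atm), between the minima at the two ends of the path.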